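Look at the groups around the reacting atoms in this reaction: `CO[CH:4]=[C:1]=O.COC(=O)OC[CH:2]=[O:3]>>COC(=O)OC[C@@H:2]1[C@H:4](OC)[C:1](=O)[O:3]1`. What sits on C4? A methoxy group and one hydrogen, and C4 is doubly bonded to C1. C1 in turn carries a doubly bonded oxygen, so two double bonds meet at C1, and the partner `COC=C=O` is a ketene. Now take the other partner, `COC(=O)OC[CH:2]=[O:3]`. C2 is an aldehyde carbon: it carries one hydrogen, a double bond to O3 and a methylene group. That methylene group is attached to an oxygen of a methyl carbonate.

Where do the partners join? Look at the product, `COC(=O)OC[C@H:2]1[O:3][C:1](=O)[C@H:4]1OC`. It has a four-membered ring, and that ring holds one oxygen and a carbonyl carbon bonded to each other. Trace it atom by atom, and you find C2 bonded to C4 and to O3, and C1 bonded to C4 and to O3. So each partner gives two neighbouring atoms: C4 and C1 come from the ketene, C2 and O3 from the aldehyde.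

How many bonds form? Two: C4-C2 forms and C1-O3 forms. And what becomes of the double bonds at those atoms? C4-C1 drops to a single bond, and C2-O3 drops to a single bond. The oxygen outside the ring stays doubly bonded to C1, and that is the carbonyl group of the product. The methoxy group stays on C4, and the carbonate chain stays on C2 through its methylene group. Each of C2 and C4 now carries four different groups, and the product as drawn specifies the configuration at both. Nothing inside the carbonate group changes its bonds.

So you know what has to happen. How high is the pass between the two partners and the ring?

Energies are electronic, at B3LYP-D3(BJ)/def2-SVP; the barrier is counted from the complex of the two partners; each number in a solvent rests on single points at the gas-phase geometries and is set against the gas phase; 0.5 kcal/mol or less counts as about the same. For this step the calculation finds a barrier of 15.4 kcal/mol in the gas phase. With the conductor-like model, acetonitrile raises the barrier by 0.8 kcal/mol; toluene raises it by 0.5 kcal/mol: the second counts as about the same as in the gas phase. With SMD, acetonitrile raises the barrier by 1.1 kcal/mol; toluene raises it by 0.9 kcal/mol. The conductor-like model and SMD lie within 0.5 kcal/mol of each other in the barrier, for each solvent. By charge is meant the IAO charge. The labelled atoms are C1, the central carbon of the ketene; C4, its methoxy-bearing carbon; C2, the aldehyde carbon; and O3, the aldehyde oxygen: C4-C2 and C1-O3 form, and C4-C1 and C2-O3 each drop to a single bond. Signs aside, the labelled atoms bear 0.14 e less charge at the transition state than at the reactant end of the path. Of every 100 steps computed alike whose labelled atoms bear over 0.10 e less charge, signs aside, at the transition state, acetonitrile in the conductor-like model lowers the barrier in 31, leaves it about the same in 36 and raises it in 33: this step is one of the 33 with the higher barrier; in SMD acetonitrile raises this step's barrier.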